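Look at the two partners as drawn, `c1ccc([N-:9][N+:6]#[CH:5])cc1` and `CO[CH:2]=[CH2:7]`. In the partner with the phenyl ring, that ring sits on N9, N9 is joined to N6, and N6 is joined by a triple bond to C5, which carries one hydrogen. The formal charges are plus on N6 and minus on N9. In the other partner a methoxy group sits on C2, and C2 is joined by a double bond to C7, a methylene end with no substituent. Each partner therefore offers two reacting ends that are unlike one another: C5 and N9 on one side, C2 and C7 on the other.

What has to happen to them? A five-membered ring must close, and two ends can meet two ends in two ways. One way is the substituted carbon at carbon path, `c1ccc([N-:9][N+:6]#[CH:5])cc1.CO[CH:2]=[CH2:7]>>CO[C@@H:2]1[CH:5]=[N:6][N:9](c2ccccc2)[CH2:7]1`: C5-C2 forms and N9-C7 forms, giving `CO[C@@H]1C=NN(c2ccccc2)C1`. The other way is the substituted carbon at nitrogen path, `c1ccc([N-:9][N+:6]#[CH:5])cc1.CO[CH:2]=[CH2:7]>>CO[C@H:2]1[N:9](c2ccccc2)[N:6]=[CH:5][CH2:7]1`: C5-C7 forms and N9-C2 forms, giving `CO[C@@H:2]1[CH2:7][CH:5]=[N:6][N:9]1c1ccccc1`. In the drawn products the methoxy-bearing C2 stands next to C5 in one ring and next to N9 in the other. In both rings C2-C7 drops to a single bond, and C5-N6 is drawn double. Nothing in these drawings tells us how high either barrier stands.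

What could be guessed from the structures alone? The forecaster reasoned that C5 would be the electrophilic end of the dipole. It thought that the methoxy group would push electron density onto C7. It expected that the best orbital match would join C5 to C7 and N9 to C2. The forecaster argued that the rival pairing would force mismatched ends together, and that this would raise its barrier. The forecaster expected that the substituted carbon at nitrogen path would have the lower barrier. The forecaster judged that the alkene would be only moderately polarized, and it reasoned that this would temper the gap.

Energies now need a common footing: unless the sentence names something else, read every energy as electronic energy at ωB97M-V/def2-TZVP on geometries from B3LYP-D3(BJ)/def2-SVP in the gas phase and every barrier as measured from the separated molecules. The order of the two barriers: the blind forecast that the substituted carbon at nitrogen path would have the lower barrier holds: the barrier in electronic energy above the separated molecules at ωB97M-V/def2-TZVP//B3LYP-D3(BJ)/def2-SVP in the gas phase on the substituted carbon at nitrogen path, 7.9 kcal/mol, is lower than that on the substituted carbon at carbon path, 10.8 kcal/mol. On the size of the separation, the blind forecast of 3.5 kcal/mol for the gap by which the substituted carbon at nitrogen path would lie below the other, both barriers taken in electronic energy above the separated molecules at ωB97M-V/def2-TZVP//B3LYP-D3(BJ)/def2-SVP in the gas phase, came out 0.6 kcal/mol too large, which counts as a hit. The substituted carbon at nitrogen path is favoured over the substituted carbon at carbon path, of the paths computed, and the barrier in electronic energy above the separated molecules at ωB97M-V/def2-TZVP//B3LYP-D3(BJ)/def2-SVP in the gas phase of the substituted carbon at nitrogen path lies 2.9 kcal/mol below that of the substituted carbon at carbon path.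

Two barriers give a ranking and still describe nothing. What do the two saddle points look like? Definitions have to come before any answer: bond orders are Wiberg bond orders in the IAO basis and charges are IAO charges, at B3LYP-D3(BJ)/def2-SVP. Where on each path does the saddle point stand? The transition state is early in both paths. How much of the bond making has happened by then? The mean share of their change in bond order that the two forming bonds have made at the transition state of the substituted carbon at nitrogen path, 19%, is smaller than that at the transition state of the substituted carbon at carbon path, 26%. And how evenly is the work shared between the two forming bonds? The synchronicity at the transition state of the substituted carbon at carbon path, 0.86, is larger than that at the transition state of the substituted carbon at nitrogen path, 0.67.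

A charge at one saddle point means little alone, but here the same atoms can be read across two paths. Start with the two ends of the partner that carries the phenyl ring. The charge on C5 at the transition state of the substituted carbon at carbon path, -0.13 e, and that at the transition state of the substituted carbon at nitrogen path, -0.13 e, are about the same. The charge on N9 at the transition state of the substituted carbon at nitrogen path, -0.23 e, is more negative than that at the transition state of the substituted carbon at carbon path, -0.19 e. The alkene atoms come next, with 0.06 e on C2 at the transition state of the substituted carbon at carbon path beside -0.35 e on C7. The other saddle point has 0.10 e on C2 at the transition state of the substituted carbon at nitrogen path beside -0.39 e on C7.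

Where do the two ring products lie relative to the starting molecules? The reaction energy in electronic energy between the separate, relaxed molecules of the two sides at ωB97M-V/def2-TZVP//B3LYP-D3(BJ)/def2-SVP in the gas phase on the substituted carbon at carbon path, -63.4 kcal/mol, is higher than that on the substituted carbon at nitrogen path, -69.8 kcal/mol. One check remains, since a careful reader will ask about the method that supplied the geometries. What does it give for the same two saddle points? The barrier in electronic energy above the separated molecules at B3LYP-D3(BJ)/def2-SVP in the gas phase on the substituted carbon at carbon path, 7.0 kcal/mol, is higher than that on the substituted carbon at nitrogen path, 3.6 kcal/mol.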